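Question: how high is the barrier of the step `[H]/N=[CH:9]\[N+:4](N)=[C-:3]\[H]>>[H]/N=[CH:9]\[CH:3]=[N:4]\N` in two kinds of calculation, and what does that say for a next step of its class?

C3-C9 forms and C9-N4 breaks. The class of this step gathers steps that start from one molecule, drawn from a public data set and recomputed alike, in each of which, as here, a carbon-carbon bond forms and a carbon-nitrogen bond breaks. Of a structure only the changing bonds, and which of them have an atom in common, decide on membership; 10 non-hydrogen atoms is the largest member's size.

The reactant is one open-chain molecule of five non-hydrogen atoms, branched at N4. This nitrogen carries the formal positive charge and has three neighbours: C9 by a single bond, C3 by a double bond and an amino group by a single bond. C3 carries the formal negative charge and one hydrogen, and N4 is its sole non-hydrogen neighbour. C9 carries one hydrogen and a double bond to an imine nitrogen, which bears a hydrogen of its own. C3 and C9 are each bonded to N4, with that one atom between them. In the product, the new C3-C9 bond links the two carbons directly. C9 now bears the imine nitrogen, its hydrogen and C3; C3 bears C9, its hydrogen and a double bond to N4; N4 bears C3 and the amino group. Neither C3 nor N4 carries a formal charge in the product.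

Electronic energies in the gas phase, barriers from the minimum at the reactant end of the path; both levels on geometries from B3LYP-D3(BJ)/def2-SVP. Between B3LYP/def2-SVP and B3LYP-D3(BJ)/def2-SVP this step's barrier moves by +0.3 kcal/mol: from 29.0 kcal/mol to 29.3 kcal/mol. Among the 155 steps of its class computed alike the median move is +0.3 kcal/mol; between -0.3 kcal/mol and +0.8 kcal/mol lie eight of ten: this step lies inside that span. In the median the class hardly moves, by +0.3 kcal/mol: what matters is the allowance; what carries over to a next step computed alike is the barrier at B3LYP/def2-SVP plus the class's median, with an allowance of 0.6 kcal/mol, as an estimate of the barrier at B3LYP-D3(BJ)/def2-SVP: the sum lay that near in eight of ten or more of the steps counted. With nothing added this step's barriers at B3LYP/def2-SVP and at B3LYP-D3(BJ)/def2-SVP lie 0.3 kcal/mol apart; the class's median added gives a sum of 29.3 kcal/mol, 0.0 kcal/mol away: within the allowance. This step is itself among the 155 steps counted.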